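Let us put the step on the board: `N#CC[C:4](CC#N)=[S+:6][O-:1].C[C:3]#[C:9]Br>>C[C:3]1=[C:9](Br)[O:1][S:6][C:4]1(CC#N)CC#N`. C4 carries two cyanomethyl arms, each ending in a cyano group, and a double bond to S6. S6 bears O1, with a formal positive charge on S6 and a formal negative charge on O1. On the other molecule, C3 has a methyl group and C9 has a bromine atom, and a triple bond joins these two carbons. Reading across the arrow, two bonds form, C4-C3 and O1-C9, so C4, C3, C9, O1 and S6 end up in a ring of five atoms. C4-S6 drops to a single bond and C3-C9 drops to a double bond. As drawn, from left to right, this step is a 1,3-dipolar cycloaddition of a sulfine (a thiocarbonyl oxide) to an alkyne.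

So we ask: how high is the barrier of this step? And when we say the barrier, which number do we mean? Where does each kind of energy place it, and what does each level of theory give on the same geometries?

Let us fix our convention: the level is ωB97M-V/def2-TZVP//B3LYP-D3(BJ)/def2-SVP in the gas phase and the energies are given in electronic energy, unless something else is named; a barrier is counted from the separated molecules. For this saddle point the calculation gives a 25.6 kcal/mol barrier in electronic energy above the separated molecules at ωB97M-V/def2-TZVP//B3LYP-D3(BJ)/def2-SVP in the gas phase.

Now we walk through the kinds of energy. With the zero-point term we arrive at a 26.4 kcal/mol barrier in electronic energy with zero-point energy above the separated molecules at ωB97M-V/def2-TZVP//B3LYP-D3(BJ)/def2-SVP in the gas phase. Going from electronic energy to electronic energy with zero-point energy at B3LYP-D3(BJ)/def2-SVP in the gas phase moves the barrier, counted from the separated molecules, by 0.8 kcal/mol, which counts as about the same.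

The enthalpy of activation is the difference in enthalpy between the saddle point and the separated molecules: electronic energy with zero-point energy and the thermal energy of vibrations, rotations and translations, plus the pressure-volume term. For this step we have a 25.9 kcal/mol barrier in enthalpy above the separated molecules at ωB97M-V/def2-TZVP//B3LYP-D3(BJ)/def2-SVP in the gas phase. Going from electronic energy to enthalpy at B3LYP-D3(BJ)/def2-SVP in the gas phase moves the barrier, counted from the separated molecules, by 0.4 kcal/mol, which counts as about the same.

Free energy comes next, and here we have a 38.9 kcal/mol barrier in free energy (harmonic, 1 atm) above the separated molecules at ωB97M-V/def2-TZVP//B3LYP-D3(BJ)/def2-SVP in the gas phase. Going from electronic energy to free energy (harmonic, 1 atm) at B3LYP-D3(BJ)/def2-SVP in the gas phase raises the barrier, counted from the separated molecules, by 13.4 kcal/mol. Treating the low modes after Grimme gives a 39.5 kcal/mol barrier in free energy (low modes after Grimme, 1 atm) above the separated molecules at ωB97M-V/def2-TZVP//B3LYP-D3(BJ)/def2-SVP in the gas phase. Going from electronic energy to free energy (low modes after Grimme, 1 atm) at B3LYP-D3(BJ)/def2-SVP in the gas phase raises the barrier, counted from the separated molecules, by 13.9 kcal/mol.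

Now we change the standard state. The harmonic treatment gives a 37.0 kcal/mol barrier in free energy (harmonic, 1 M) above the separated molecules at ωB97M-V/def2-TZVP//B3LYP-D3(BJ)/def2-SVP in the gas phase. The treatment of the low modes gives a 37.6 kcal/mol barrier in free energy (low modes after Grimme, 1 M) above the separated molecules at ωB97M-V/def2-TZVP//B3LYP-D3(BJ)/def2-SVP in the gas phase.

We turn to the level of theory and keep the geometries as they stand. Side by side, the barrier in electronic energy above the separated molecules in the gas phase, always with the saddle point and the minima on both sides as optimised at B3LYP-D3(BJ)/def2-SVP, comes to 15.4 kcal/mol at B3LYP-D3(BJ)/def2-SVP, 18.8 kcal/mol at M06-2X/6-31G(d), 16.0 kcal/mol at PBE0-D3(BJ)/def2-SVP and 25.6 kcal/mol at ωB97M-V/def2-TZVP. Each single-point level also has its shift against the level of the geometry. Going from B3LYP-D3(BJ)/def2-SVP to M06-2X/6-31G(d)//B3LYP-D3(BJ)/def2-SVP, in electronic energy in the gas phase, raises the barrier, counted from the separated molecules, by 3.3 kcal/mol. Going from B3LYP-D3(BJ)/def2-SVP to PBE0-D3(BJ)/def2-SVP//B3LYP-D3(BJ)/def2-SVP, in electronic energy in the gas phase, moves the barrier, counted from the separated molecules, by 0.5 kcal/mol, which counts as about the same.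

Where does the step lead? The path has a reaction energy of -57.4 kcal/mol in electronic energy between the minima at the two ends of the path at B3LYP-D3(BJ)/def2-SVP in the gas phase. It also has a reaction energy of -49.7 kcal/mol in electronic energy between the minima at the two ends of the path at ωB97M-V/def2-TZVP//B3LYP-D3(BJ)/def2-SVP in the gas phase.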